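`[Pd+:3](<-[OH:5][B-:4]1(OCCO1)[c:2]1ccc(cc1)F)(<-[P:6](C(C)(C)C)(C(C)(C)C)C)[c:1]1nc2ncnn2c(NCC(C)C)c1-c1c(F)cc(cc1F)F`

We begin with the aryl groups: a para-fluorophenyl ring sits on B4 through C2, and a fused triazolopyrimidine sits on Pd3 through C1. We put the whole step on the board: `[Pd+:3](<-[OH:5][B-:4]1(OCCO1)[c:2]1ccc(cc1)F)(<-[P:6](C(C)(C)C)(C(C)(C)C)C)[c:1]1nc2ncnn2c(NCC(C)C)c1-c1c(F)cc(cc1F)F>>[Pd:3](<-[OH:5][B:4]1OCCO1)([c:2]1ccc(cc1)F)(<-[P:6](C(C)(C)C)(C)C(C)(C)C)[c:1]1c(-c2c(cc(cc2F)F)F)c(n2c(n1)ncn2)NCC(C)C`. The origin of the geometries and energies is the neural network potential OrbMol v2. The fluorophenyl group is the traveller, while the triazolopyrimidine stays on Pd3 through the whole step, carrying its trifluorophenyl ring on the carbon beside C1 and, one position further along, its isobutylamino group. What happens here is a transmetalation from boron to palladium. The bond Pd3-C2 is completed, and C2-B4 is lost. Pd3 carries di-tert-butylmethylphosphine through P6. The fourth partner on palladium is O5, a hydroxyl oxygen that ties Pd3 to B4, and B4 also holds a five-membered ring whose oxygens are joined by an ethylene bridge. At the start C2 is bound to B4 and already reaches the fourth site on Pd3.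

The drawing gives us connections and leaves the shape open, and we write our questions beside it. Which atoms stand opposite each other around Pd3? How far has C2 travelled toward Pd3 at the saddle point, and how much of its tie to B4 survives there? What happens at B4 once the aryl group departs? What does the passage cost, and which end of the step lies downhill?

We take the arrangement around the metal first. Around Pd3, C2 faces P6 and O5 faces C1 at the transition state. Now we follow the moving carbon. In the first minimum Pd3-C2 is 2.35 Å, at the transition state 2.15 Å, in the second minimum 2.04 Å. C2-B4 is 1.64 Å in the first minimum and 2.00 Å at the saddle. We turn to the boron end of the bridge. In the first minimum B4-O5 is 1.56 Å, at the transition state 1.46 Å, in the second minimum 1.38 Å. In the first minimum the total of the angles between the oxygens at B4 is 325°, at the saddle point 342°, in the second minimum 360°. Back on palladium, we track the bridge and the phosphine. The angle C2-Pd3-O5 runs from 68° in the first minimum to 78° at the transition state and to 86° in the second minimum. In the first minimum Pd3-P6 is 2.29 Å, at the transition state 2.35 Å, in the second minimum 2.42 Å, and the angle P6-Pd3-C2 goes from 168° at the saddle to 172° in the second minimum. The potential approximates ωB97M-V with def2-TZVPD. With the geometry on the board, we add the energies beneath the path. Gas-phase electronic energy is meant, measured from the starting minimum. The climb to the transition state carries a barrier of 9.9 kcal/mol. The path was traced from one initial conformer. Counted from the start, the final form is 5.2 kcal/mol lower, and the second minimum faces a return barrier of 15.1 kcal/mol. This is a single step of the cycle, from a complex treated as formed.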